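`COC(=O)O[CH:5]=[CH2:7].N#Cc1cccc([C:6](=[O:10])[O:9][OH:2])c1>>COC(=O)O[C@H:5]1[CH2:7][O:2]1.N#Cc1cccc([C:6]([OH:10])=[O:9])c1`

`FC(F)(F)C(F)(F)[CH:5]=[CH2:7].N#Cc1cccc([C:6](=[O:10])[O:9][OH:2])c1>>FC(F)(F)C(F)(F)[C@H:5]1[CH2:7][O:2]1.N#Cc1cccc([C:6]([OH:10])=[O:9])c1`

The pair shown is made of two reactions of a single class: each time, from left to right as drawn, an epoxidation of an alkene by a peracid (the Prilezhaev reaction).

The single change between the two structures is the group on C5: the methoxycarbonyloxy member carries a methoxycarbonyloxy group, joined to C5 through an oxygen atom, and the pentafluoroethyl member carries a pentafluoroethyl group, joined to C5 through its difluorinated carbon. The left-hand side of each reaction holds two molecules. One is the alkene, with a double bond between C5 and C7. The other is the peracid, in which C6 is double-bonded to O10 and single-bonded to O9, O9 is linked to O2, and O2 carries H2. The right-hand side also holds two molecules. One is a three-membered ring made of C5, C7 and O2. The other is a carboxylic acid, in which C6 is double-bonded to O9 and single-bonded to O10, and O10 carries the former H2. In both members, the right-hand side has three bonds that the left-hand side lacks: C7-O2, C5-O2 and H2-O10. Two bonds of the left-hand side are gone: O2-H2 and O2-O9. C7-C5 drops to a single bond, C6-O10 drops to a single bond, and O9-C6 rises to a double bond. The varied group sits directly on an atom whose bonds change, on both sides: on C5 as an alkene carbon on the left-hand side, and on C5 as a ring atom on the right-hand side.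

For both members the reaction energy is taken between the separate, relaxed molecules of the two sides, right-hand side less left-hand side; neither the kind of energy nor the medium changes: each number is an electronic reaction energy in the gas phase; lower means more negative or less positive, and a lower member is named only where the two differ by more than 1.0 kcal/mol; at neither level is a structure relaxed again: reactants and products stand as optimised at B3LYP-D3(BJ)/def2-SVP.

At B3LYP-D3(BJ)/def2-SVP, -49.8 kcal/mol is computed as the reaction energy of the methoxycarbonyloxy member, -48.0 kcal/mol as that of the pentafluoroethyl member, so that the methoxycarbonyloxy member lies 1.8 kcal/mol lower.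

Taken at B3LYP-D3(BJ)/def2-TZVP, the reaction energy is -47.4 kcal/mol in the methoxycarbonyloxy member's case and -44.7 kcal/mol in the pentafluoroethyl member's: a difference of 2.7 kcal/mol, and the methoxycarbonyloxy member lies lower.

The pentafluoroethyl member's reaction energy less the methoxycarbonyloxy member's equals the energy of an exchange on paper, in which the pentafluoroethyl member's reaction runs forwards and the methoxycarbonyloxy member's backwards.

The step from B3LYP-D3(BJ)/def2-SVP to B3LYP-D3(BJ)/def2-TZVP changes the reaction energy of the methoxycarbonyloxy member by +2.4 kcal/mol and that of the pentafluoroethyl member by +3.3 kcal/mol; the difference between the two changes by 0.9 kcal/mol, from +1.8 kcal/mol to +2.7 kcal/mol.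

For 756 counted pairs from 492 reactions of the class, 0.2 kcal/mol is the median size of a difference's change, 2.8 kcal/mol that of a reaction energy's shift; in eight pairs out of ten the change is 0.5 kcal/mol or less; for the 418 pairs that can be ranked at B3LYP-D3(BJ)/def2-SVP, the ranking at B3LYP-D3(BJ)/def2-TZVP is the same in 401, reversed in none and too close to call in 17; this pair was itself counted for the class.

Given a further pair from this class, take the difference at B3LYP-D3(BJ)/def2-TZVP to be its value at B3LYP-D3(BJ)/def2-SVP: within 0.5 kcal/mol of that value eight times out of ten; the ranking is kept in 401 of 418 ranked pairs; one reaction energy alone shifts by 2.8 kcal/mol in the median, at least double the 0.2 kcal/mol of a difference; the accuracy of either level is not what these counts test.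

This pair's own difference changes by 0.9 kcal/mol between the two settings, outside the rule's 0.5 kcal/mol; and the methoxycarbonyloxy member keeps the lower reaction energy from B3LYP-D3(BJ)/def2-SVP to B3LYP-D3(BJ)/def2-TZVP.

How often such an estimate holds was counted on some computed cases of the class; for further cases it may hold less often.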